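Which bonds have to be made and broken in `COC[c:5]1[n:6][n:8][n:2](C)[n:3]1>>COC[C:5]#[N+:3][N-:2]C.[N:6]#[N:8]`? The two to break are C5-N6 and N2-N8. The step drawn here, read from left to right, is a loss of dinitrogen from a 2-substituted tetrazole to a nitrile imine. What is the reactant `COC[c:5]1[n:6][n:8][n:2](C)[n:3]1`? It is a five-membered ring of one carbon, C5, and four nitrogens, N6, N8, N2 and N3. C5 carries the methoxymethyl group, bonded through its methylene carbon, and N2 carries a methyl group. Does any pair of atoms that stood apart get a new bond? None does. What leaves? N6 and N8 leave as `[N:6]#[N:8]`, with N8-N6 drawn as a triple bond. And the other product? It is the open chain `C[N-:2][N+:3]#[C:5]COC`, which runs from C5 through N3 to N2. C5-N3 is drawn as a triple bond there, N3 has a formal positive charge and N2 a formal negative charge. Every structure stays as optimised in the gas phase; a solvent model changes the energy alone; each barrier stands above the reactant at its lowest located minimum; all barriers rest on electronic energies from B3LYP-D3(BJ)/def2-SVP. From the gas phase to a conductor-like polarizable continuum model of toluene this step's barrier goes from 43.5 kcal/mol to 45.3 kcal/mol: the change of medium shifts the barrier by +1.8 kcal/mol. With 274 steps of this class counted, a median shift of +1.7 kcal/mol is found, and a span of +0.6 kcal/mol to +2.0 kcal/mol for eight of ten; this step is one of the counted; it lies within that span. Where a further step of this class comes in, add 1.7 kcal/mol to its barrier in the gas phase to estimate the one in the conductor-like model of toluene, the margin being 1.1 kcal/mol, the farthest that the span runs from its median; such a margin leaves the continuum model's own error aside; more than half of the median shift is margin here (1.1 kcal/mol of 1.7 kcal/mol): the direction carries to a further step, the size much less so. On the present step 43.5 kcal/mol plus 1.7 kcal/mol comes out at 45.2 kcal/mol; in the conductor-like model of toluene the calculation finds 45.3 kcal/mol, and that leaves 0.1 kcal/mol, inside the margin; the barrier in the gas phase, left as it is, lies 1.8 kcal/mol from the value computed in the conductor-like model of toluene.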